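`O[CH2:9][OH:4].[H]/[N:6]=[CH:1]\N=C`

Which groups sit at the reacting atoms? In methanediol, C9 bears two hydroxyl groups, the one made of O4 and H4 and a second one without labels, along with H9 and one further hydrogen. In the other molecule, an imine, N6 bears one hydrogen, and C1 bears one hydrogen and a nitrogen that is doubly bonded to a methylene end. With its labels the reaction is `O[CH2:9][OH:4].[H]/[N:6]=[CH:1]\N=C>>O[CH:9]=[O:4].C=N[CH2:1][NH2:6]`. A carbon-hydrogen bond forms, a hydrogen-nitrogen bond forms, a carbon-hydrogen bond breaks, a hydrogen-oxygen bond breaks, a carbon-oxygen single bond becomes a double bond and a carbon-nitrogen double bond becomes a single bond: this step and the other members of its class, steps that start from two molecules, taken from a public data set and computed anew, share this pattern of bonds. Membership goes by the changing bonds and by which of them share an atom, not by what else the molecules bear; the largest member has 8 non-hydrogen atoms.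

Where do the two named hydrogens end up? C9-H9 breaks and H9-C1 forms, which takes H9 from one carbon to the other. O4-H4 breaks and H4-N6 forms, which takes the hydroxyl hydrogen from oxygen to nitrogen.

What becomes of the heavy-atom bonds between the reacting atoms? C9-O4 rises to a double bond, and C1-N6 drops to a single bond. At the saddle point the reacting atoms form a ring of six atoms.

What is new in the products? Formic acid, `[O:4]=[CH:9]O`, has a carbonyl group at C9, which now bears O4, the unlabelled hydroxyl group and one hydrogen. In `C=N[CH2:1][NH2:6]`, C1 now bears two hydrogens, and N6 has become an amino group.

On geometries from B3LYP-D3(BJ)/def2-SVP throughout: electronic energies in the gas phase, with barriers from the separated molecules. The barrier of this step: 16.7 kcal/mol at B3LYP-D3(BJ)/def2-SVP; 27.1 kcal/mol at ωB97M-V/def2-TZVP; the move, +10.4 kcal/mol. Of its class 31 steps are computed alike: for them that move has a median of +10.7 kcal/mol, and eight of ten lie between +9.0 kcal/mol and +11.2 kcal/mol: this step lies inside that span. In eight of ten or more of these steps the class's median, added to the barrier at B3LYP-D3(BJ)/def2-SVP, gave the barrier at ωB97M-V/def2-TZVP to within 1.7 kcal/mol: on a next step of the class computed alike allow for that much. Taken as it is, this step's barrier at B3LYP-D3(BJ)/def2-SVP misses the one at ωB97M-V/def2-TZVP by 10.4 kcal/mol; adding the median gives 27.4 kcal/mol and leaves 0.3 kcal/mol: within the allowance. This step is itself among the 31 steps counted.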